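In `[H]/N=[C:1](\C[CH:6]=[O:3])[C:4](=O)[OH:5]>>[H]/N=[C:1]1\C[CH:6]1[OH:3].O=[C:4]=[O:5]` the bonds to be made are C1-C6 and O3-H5, and the bonds to be broken are C4-C1 and O5-H5. What changes in this step is this: a carbon-carbon bond forms, a hydrogen-oxygen bond forms, a carbon-carbon bond breaks, a hydrogen-oxygen bond breaks, a carbon-oxygen single bond becomes a double bond and a carbon-oxygen double bond becomes a single bond; the class of this step holds steps that start from one molecule, taken from two public data sets and computed anew, that share one pattern of such changes with it. The sorting looks at the changing bonds and at which of them share an atom, at nothing beyond in the molecule; the members hold up to 10 non-hydrogen atoms.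

The reactant `[H]/N=[C:1](\C[CH:6]=[O:3])[C:4](=O)[OH:5]` is a single open chain of four carbons. C4 is a carboxylic acid carbon, bearing a carbonyl oxygen and the hydroxyl oxygen O5, which carries H5. C4 is attached to C1, an imine carbon doubly bonded to a nitrogen that bears one hydrogen. The second carbon on C1 is a methylene carbon, and this methylene is attached to C6, an aldehyde carbon with its own hydrogen and the doubly bonded oxygen O3. H5 passes from O5 to O3. C6-O3 drops to a single bond, and C4-O5 rises to a double bond. At the saddle point the reacting atoms C1, C4, O5, H5, O3 and C6 form a ring of six atoms. C4 departs with its two oxygens as carbon dioxide, `O=C=O`. New in `[H]/N=[C:1]1\C[CH:6]1[OH:3]` is a three-membered carbon ring made of C1, the methylene carbon and C6, with the imine group on C1 now outside the ring and a hydroxyl group on C6.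

Both barriers are electronic energies in the gas phase, counted from the minimum at the reactant end of the path, on geometries from B3LYP-D3(BJ)/def2-SVP. At B3LYP/def2-SVP this step's barrier is 68.0 kcal/mol, at B3LYP-D3(BJ)/def2-SVP 68.2 kcal/mol: a move by +0.2 kcal/mol. Of its class 178 steps are computed alike: for them that move has a median of -0.9 kcal/mol, and eight of ten lie between -1.9 kcal/mol and 0.0 kcal/mol: this step lies over the upper end of that span. A median move of -0.9 kcal/mol is less than the scatter around it: the allowance counts for more than the median; for a next step computed alike expect the barrier at B3LYP-D3(BJ)/def2-SVP within 1.0 kcal/mol of its barrier at B3LYP/def2-SVP plus the class's median: in the class itself that held for eight of ten or more of the steps. With nothing added this step's barrier at B3LYP/def2-SVP lies 0.2 kcal/mol from the one at B3LYP-D3(BJ)/def2-SVP; the class's median brings it to 67.1 kcal/mol, which is 1.1 kcal/mol off: outside the allowance; on this step the median added makes the miss larger, not smaller. This step belongs to the 178 steps counted.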